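A: Start with the bonds. In `FC(F)[c:11]1[cH:1][cH:6][cH:7][c:3]([O:5][CH2:2][CH:12]=[CH2:13])[cH:9]1` the bond O5-C2 breaks and the bond C7-C13 forms. That takes the allyl group off the oxygen and puts it on the ring carbon next to C3, giving `FC(F)[C:11]1=[CH:9][C:3](=[O:5])[C@H:7]([CH2:13][CH:12]=[CH2:2])[CH:6]=[CH:1]1`.

B: So the allyl chain turns end for end. C2 was the atom on oxygen, and C13 is the atom that ends up on the ring.

A: Yes. Inside the chain, C2-C12 rises to a double bond and C12-C13 drops to a single bond. At the other side, C3-O5 rises to a double bond, so the ether oxygen becomes a carbonyl oxygen.

B: And C7 now carries four substituents, the hydrogen among them. The ring of the product is drawn with two double bonds and a carbonyl group. The difluoromethyl group stays on C11 throughout and takes no part in the list of changing bonds.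

A: The six atoms O5, C2, C12, C13, C7 and C3 are the ones that trade their bonds, and the calculation finds a chair shape for the transition state.

B: Then the open questions. Do O5-C2 and C7-C13 change at once, or one after the other? Where along the path does the transition state lie? How high is the barrier?

A: Two conventions before any value. For the bonds, by bond order is meant the Wiberg bond order in the IAO basis, by charge the IAO charge. For the energies, barriers are counted from the minimum at the reactant end of the path; unless something else is named they are given in electronic energy, in the gas phase, at B3LYP-D3(BJ)/def2-SVP.

B: Begin at the reactant end. How long are the two bonds there, and what does the molecule cost?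

A: In the calculation, at 3% of the stretch of the path in which the bonds change the electronic energy at B3LYP-D3(BJ)/def2-SVP in the gas phase is 13.7 kcal/mol above the minimum at the reactant end of the path, with C7-C13 at 2.62 Å (bond order 0.04), O5-C2 at 1.50 Å (0.87).

B: Next I want the middle of the stretch. The thing to look at is the pair of distances from the allyl ends to O5 and to C7, and the two bond orders side by side.

A: There, at 50% of that stretch the energy is 34.5 kcal/mol, with C7-C13 at 2.25 Å (bond order 0.32), O5-C2 at 2.09 Å (0.33).

B: Where is the top of the profile relative to that point?

A: As computed, the transition state comes at 54% of the stretch of the path in which the bonds change.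

B: Now the sequence of the two bonds.

A: Along the path C7-C13 lags behind O5-C2.

B: Can that be pinned to positions on the path?

A: For the breaking bond, O5-C2 reaches half of its change at 39% of the stretch of the path in which the bonds change. For the forming bond, C7-C13 reaches half of its change at 62% of that stretch.

B: Is there any pause between them, some separate phase for each bond?

A: Along the path the bonds change in one stage.

B: That leaves the height of the barrier.

A: The path tops out with a 34.6 kcal/mol barrier in electronic energy above the minimum at the reactant end of the path at B3LYP-D3(BJ)/def2-SVP in the gas phase.

B: And with single-point energies on the same geometries?

A: The same saddle point then carries a 39.8 kcal/mol barrier in electronic energy above the minimum at the reactant end of the path at ωB97M-V/def2-TZVP//B3LYP-D3(BJ)/def2-SVP in the gas phase.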